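A: Start from the structure, `C[Si](C)(C)O/[C:6](=[CH:3]/[CH:5]=[CH2:9])[CH:2]=[CH2:8]`. C6 carries the trimethylsilyloxy group through oxygen. On one side C6 is double-bonded to C3, which leads on to C5 and the terminal methylene C9. On the other side C6 holds a vinyl group, C2 and the terminal methylene C8.

B: A chain of six carbons, then, with three double bonds in a row and the silyloxy group on an inner carbon. What is the step?

A: The two methylene ends meet. C9-C8 forms, and that closes a six-membered ring, `C[Si](C)(C)O[C:6]1=[CH:2][CH2:8][CH2:9][CH:5]=[CH:3]1`.

B: And the other bonds as drawn?

A: C9-C5 drops to a single bond, C3-C6 drops to a single bond, C2-C8 drops to a single bond. C5-C3 rises to a double bond, and C6-C2 rises to a double bond. The silyloxy group stays on C6 throughout.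

B: One new bond, nothing broken. How high is the saddle point, and from which zero is that counted?

A: The convention comes ahead of any number: unless something else is named, an energy here is an electronic energy at ωB97M-V/def2-TZVP on geometries from B3LYP-D3(BJ)/def2-SVP in the gas phase, and a barrier is counted from the reactant at its lowest located minimum.

B: Good. The height, then?

A: For this ring closure the calculation finds a 30.6 kcal/mol barrier in electronic energy above the reactant at its lowest located minimum at ωB97M-V/def2-TZVP//B3LYP-D3(BJ)/def2-SVP in the gas phase.

B: That is one number for one saddle point. What do other levels give on the same geometries?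

A: Side by side, with the saddle point and the minima on both sides kept as optimised at B3LYP-D3(BJ)/def2-SVP, the barrier in electronic energy above the reactant at its lowest located minimum in the gas phase comes to 28.4 kcal/mol at B3LYP-D3(BJ)/def2-SVP, 31.0 kcal/mol at M06-2X/def2-TZVP, 30.4 kcal/mol at ωB97X-D/6-311+G(d,p), 29.7 kcal/mol at ωB97X-D/def2-SVP and 30.6 kcal/mol at ωB97M-V/def2-TZVP.

B: How does each stand against the level that made the geometry?

A: Taking them in turn, going from B3LYP-D3(BJ)/def2-SVP to ωB97X-D/def2-SVP//B3LYP-D3(BJ)/def2-SVP, in electronic energy in the gas phase, raises the barrier, counted from the reactant at its lowest located minimum, by 1.3 kcal/mol.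

B: And the same functional with the other basis?

A: There, going from B3LYP-D3(BJ)/def2-SVP to ωB97X-D/6-311+G(d,p)//B3LYP-D3(BJ)/def2-SVP, in electronic energy in the gas phase, raises the barrier, counted from the reactant at its lowest located minimum, by 2.0 kcal/mol.

B: One remains.

A: Finally, going from B3LYP-D3(BJ)/def2-SVP to M06-2X/def2-TZVP//B3LYP-D3(BJ)/def2-SVP, in electronic energy in the gas phase, raises the barrier, counted from the reactant at its lowest located minimum, by 2.6 kcal/mol.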